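Both sides of this step hold the same atoms in the same connections: the triazole ring, the trichlorophenyl ring, the methylthio group and the chain ending in a hydroxyl group all come through unbroken. The ring atoms keep their labels throughout, and the drawing serves for start and end alike: `[cH:4]1[c:6]([c:3]([Cl:10])c(Cl)c(Cl)c1)-[n:8]1[c:7](nn[c:5]1[S:9]C)[CH2:2]CCO`. The moving part is N8-C6, which ties a nitrogen of the triazole ring to a carbon of the benzene ring. The step is the passage of two linked aromatic rings through one plane. The atoms flanking that bond on each ring come next in any answer. Around N8-C6, C7 bears a methylene carbon, C5 bears a sulfur substituent, C4 bears a hydrogen and C3 bears a chlorine. In the flat form C5 lines up with C4, and C7 with C3. OrbMol v2 (a neural network potential) gave energies and structures.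

A forecast came first, and the forecaster, holding only the drawing and the motion, placed the rings roughly at right angles at the start, as that removed the contacts of Cl10 with both triazole substituents and gave up little conjugation across N8-C6. The one-sided ortho pattern and the folding of the chain, perhaps with the hydroxyl reaching towards a ring nitrogen, were taken to leave the rings a little off square. In the flat form the forecaster named Cl10 against the methylene on C7 as the hard contact, with H2 pressing into the chlorine, and H4 against the sulfur side as the easier one, where the methyl group could turn away. Cl10 was judged unable to bend freely, as the adjacent chlorine buttressed it from behind. Some relief was allowed for: the triazole ring splayed its substituents outward, angle opening at C6, N8 and C7 and out-of-plane bending absorbed further crowding, and the chain could rotate until its methylene hydrogens straddled the chlorine. With a single large ortho atom facing a tetrahedral carbon, plus a moderate sulfur-hydrogen contact, the forecaster settled on a substantial barrier.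

The calculated path comes next, geometry first and energy after it. The potential mimics ωB97M-V in def2-TZVPD. How far do the rings turn along the path? The angle between the two ring planes goes from about 80° in the form it leaves to 4° at the saddle and to about 85° in the form it reaches. The guess of 82° for the twist at the start was about 2° too wide. The torsion angle C5-N8-C6-C3 measures 179° at the transition state. N8-C6 moves from 1.42 Å through 1.44 Å in the transition state to 1.42 Å. At the transition state the angle C5-N8-C6 comes to 124°; it is 127° in the form it leaves and 127° in the form it reaches. Which contacts tighten on the way through? Where C5 passes C4, the nearest approach is S9···H4 at 2.11 Å. At the saddle point, where C7 meets C3, H2···Cl10 is down to 2.52 Å. What does the passage cost? Barriers start from the starting minimum, as gas-phase electronic energy. The answer is a climb of 30.9 kcal/mol to the saddle point. The path started from a single starting conformer. The guess for the barrier, 23.0 kcal/mol, ended up 7.9 kcal/mol too low. The end minus the start comes to 0.1 kcal/mol, and the two count as level. Only this passage was computed, not the one that brings C5 past C3.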